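Student: When somebody quotes the barrier of this cycloaddition, which number do they mean?

Tutor: Look at the structures before any number. The one partner, `CC(=O)[CH:7]=[N+:8]=[N-:2]`, has an acetyl group on C7, and C7 is joined to N8, which carries the terminal N2. The other partner, `COB(OC)[C:4]#[CH:3]`, is an alkyne in which C3 bears only a hydrogen and C4 bears the boron with its two methoxy groups. In the product `COB(OC)[C:4]1=[CH:3][C@@H:7](C(C)=O)[N:8]=[N:2]1` the new bond C7-C3 forms and the new bond N2-C4 forms, so a ring closes. At the transition state the reacting atoms form a ring of five atoms, with the carbonyl of the acetyl group s-trans to the C7-N8 double bond.

From the structures alone, the forecaster reasoned that C7 attacks C3 while N2 closes onto C4. It reasoned that the acetyl group should slow the dipole, and that the boron group should make the alkyne a reasonable acceptor. The forecaster concluded that the two effects would largely balance. For the reaction energy, the forecaster argued that two pi bonds would be traded for two sigma bonds, and it expected an alkyne to give off more than an alkene.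

Now to the energies, with the convention said once: what follows is electronic energy at ωB97M-V/def2-TZVP on geometries from B3LYP-D3(BJ)/def2-SVP in the gas phase wherever nothing else is named, with each barrier counted from the complex of the two partners. For the climb to the saddle point the calculation finds a 20.7 kcal/mol barrier in electronic energy above the complex of the two partners at ωB97M-V/def2-TZVP//B3LYP-D3(BJ)/def2-SVP in the gas phase. On that height: the blind forecast of 19.0 kcal/mol for the barrier in electronic energy above the complex of the two partners at ωB97M-V/def2-TZVP//B3LYP-D3(BJ)/def2-SVP in the gas phase lies 1.7 kcal/mol under the calculated value and counts as a hit. The far end of the path lies at a reaction energy of -37.9 kcal/mol in electronic energy between the minima at the two ends of the path at ωB97M-V/def2-TZVP//B3LYP-D3(BJ)/def2-SVP in the gas phase. The blind forecast of -52.0 kcal/mol for the reaction energy in electronic energy between the minima at the two ends of the path at ωB97M-V/def2-TZVP//B3LYP-D3(BJ)/def2-SVP in the gas phase lies 14.1 kcal/mol under the calculated value.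

The same saddle point can be quoted in other kinds of energy. With the vibrations at rest counted in, going from electronic energy to electronic energy with zero-point energy at B3LYP-D3(BJ)/def2-SVP in the gas phase moves the barrier, counted from the complex of the two partners, by 0.1 kcal/mol, which counts as about the same. One step on, going from electronic energy to enthalpy at B3LYP-D3(BJ)/def2-SVP in the gas phase moves the barrier, counted from the complex of the two partners, by 0.9 kcal/mol, which counts as about the same. The free energy of activation is the difference in free energy between the saddle point and the starting minimum, and it is the quantity that enters a rate expression. Here going from electronic energy to free energy (harmonic, 1 atm) at B3LYP-D3(BJ)/def2-SVP in the gas phase raises the barrier, counted from the complex of the two partners, by 3.4 kcal/mol. With the other treatment of the low modes, going from electronic energy to free energy (low modes after Grimme, 1 atm) at B3LYP-D3(BJ)/def2-SVP in the gas phase raises the barrier, counted from the complex of the two partners, by 2.0 kcal/mol. At the other standard state the harmonic treatment leaves a 24.1 kcal/mol barrier in free energy (harmonic, 1 M) above the complex of the two partners at ωB97M-V/def2-TZVP//B3LYP-D3(BJ)/def2-SVP in the gas phase.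

Next, keep the geometries and change the level: the barrier in electronic energy above the complex of the two partners in the gas phase, always with the saddle point and the minima on both sides as optimised at B3LYP-D3(BJ)/def2-SVP, comes to 18.8 kcal/mol at B3LYP-D3(BJ)/def2-SVP, 20.2 kcal/mol at M06-2X/6-31G(d), 22.2 kcal/mol at M06-2X/def2-TZVP and 20.7 kcal/mol at ωB97M-V/def2-TZVP. Last comes the medium. For acetonitrile, going from the gas phase to the SMD (solvation model based on density) continuum model of acetonitrile at B3LYP-D3(BJ)/def2-SVP, in electronic energy, moves the barrier, counted from the complex of the two partners, by 0.9 kcal/mol, which counts as about the same. For toluene, going from the gas phase to the SMD (solvation model based on density) continuum model of toluene at B3LYP-D3(BJ)/def2-SVP, in electronic energy, moves the barrier, counted from the complex of the two partners, by 0.7 kcal/mol, which counts as about the same.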